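Before anything else, look at what sits on the reacting atoms. The azide is `N#Cc1cccc([N:2]=[N+:8]=[N-:9])c1`: N2 carries an aryl ring with a cyano group meta to it, N8 stands in the middle, and N9 at the end carries nothing. The alkyne is `COC(=O)C[C:5]#[CH:4]`: C5 carries a methylene group that leads on to the ester group, and C4 carries its hydrogen.

What can these two molecules do? They can meet in two ways, and each way closes a five-membered ring. In `N#Cc1cccc([N:2]=[N+:8]=[N-:9])c1.COC(=O)C[C:5]#[CH:4]>>COC(=O)C[c:5]1[n:2](-c2cccc(C#N)c2)[n:8][n:9][cH:4]1`, N2-C5 forms and N9-C4 forms, giving `COC(=O)Cc1cnnn1-c1cccc(C#N)c1`; this is the substituted carbon at substituted nitrogen path. In `N#Cc1cccc([N:2]=[N+:8]=[N-:9])c1.COC(=O)C[C:5]#[CH:4]>>COC(=O)C[c:5]1[n:9][n:8][n:2](-c2cccc(C#N)c2)[cH:4]1`, N2-C4 forms and N9-C5 forms, giving `COC(=O)Cc1cn(-c2cccc(C#N)c2)nn1`; this is the substituted carbon at terminal nitrogen path.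

So which pairing of ends should you pick from the structures alone? Here is how the forecaster reasoned. The forecaster reasoned that the ester group would pull only weakly on C5 through the methylene group. It reasoned that the aryl ring on N2 would sit too close to the methylene-ester arm if C5 met N2. The forecaster argued that C4 would be the electron-rich end of the alkyne, and it mistook N2 for the electron-poor end of the azide, which is in fact the terminal nitrogen, N9. On that premise, it expected N2-C4 to be the better-matched bond, and it expected N9-C5 to close the ring. The forecaster expected that the substituted carbon at terminal nitrogen path would have the lower barrier. The forecaster thought that the alkyne would be only weakly polarized and that the aryl ring could rotate aside, so the gap between the two barriers should be small.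

Unless the sentence names something else, read every energy as electronic energy at ωB97M-V/def2-TZVP on geometries from B3LYP-D3(BJ)/def2-SVP in the gas phase and every barrier as measured from the separated molecules. On the order of the two barriers, the blind forecast that the substituted carbon at terminal nitrogen path would have the lower barrier does not hold: the barrier in electronic energy above the separated molecules at ωB97M-V/def2-TZVP//B3LYP-D3(BJ)/def2-SVP in the gas phase on the substituted carbon at terminal nitrogen path, 19.8 kcal/mol, is higher than that on the substituted carbon at substituted nitrogen path, 16.5 kcal/mol. The blind forecast of 1.5 kcal/mol for the gap by which the substituted carbon at terminal nitrogen path would lie below the other, both barriers taken in electronic energy above the separated molecules at ωB97M-V/def2-TZVP//B3LYP-D3(BJ)/def2-SVP in the gas phase, came out 4.8 kcal/mol too large. In the calculation, the barrier in electronic energy above the separated molecules at ωB97M-V/def2-TZVP//B3LYP-D3(BJ)/def2-SVP in the gas phase of the substituted carbon at terminal nitrogen path lies 3.3 kcal/mol above that of the substituted carbon at substituted nitrogen path. The substituted carbon at substituted nitrogen path is favoured over the substituted carbon at terminal nitrogen path, of the paths computed.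

What do the two transition states look like? Bond orders are Wiberg bond orders in the IAO basis, at B3LYP-D3(BJ)/def2-SVP. The transition state is early in both paths. Now follow the forming bonds, one path at a time. N2-C5 has covered 19% of the way to its product bond order at the transition state of the substituted carbon at substituted nitrogen path, and N9-C4 has covered 26% of the way to its product bond order. Turn to the other path, where N2-C4 has covered 21% of the way to its product bond order at the transition state of the substituted carbon at terminal nitrogen path, and N9-C5 has covered 23% of the way to its product bond order. Read against each other, N9-C5 and N2-C4 are about equally far along at the transition state of the substituted carbon at terminal nitrogen path.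

How far has each transition state come overall? The mean share of their change in bond order that the two forming bonds have made at the transition state of the substituted carbon at substituted nitrogen path, 23%, and that at the transition state of the substituted carbon at terminal nitrogen path, 22%, are about the same. And how evenly do the two forming bonds share the change on each path? The synchronicity at the transition state of the substituted carbon at substituted nitrogen path, 0.84, is smaller than that at the transition state of the substituted carbon at terminal nitrogen path, 0.96.

What about the far end of each path, the two products? The reaction energy in electronic energy between the separate, relaxed molecules of the two sides at ωB97M-V/def2-TZVP//B3LYP-D3(BJ)/def2-SVP in the gas phase on the substituted carbon at substituted nitrogen path, -73.1 kcal/mol, is higher than that on the substituted carbon at terminal nitrogen path, -74.5 kcal/mol. Finally, look at the two barriers once again: the barrier in electronic energy above the separated molecules at B3LYP-D3(BJ)/def2-SVP in the gas phase on the substituted carbon at substituted nitrogen path, 9.8 kcal/mol, is lower than that on the substituted carbon at terminal nitrogen path, 14.1 kcal/mol.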